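`C[C@@:1](O)(N[CH:3]=[O:5])[CH:4]=O`

The bonds of this step change within a ring of four atoms at the saddle point, C1, C3, O5 and C4, in the reaction `C[C@@:1](O)(N[CH:3]=[O:5])[CH:4]=O>>C[C@@:1]1(O)N[C@H:3]1[O:5][CH:4]=O`. In this step, as in every member of its class, a carbon-carbon bond forms, a carbon-oxygen bond forms, a carbon-carbon bond breaks and a carbon-oxygen double bond becomes a single bond; the members are steps that start from one molecule, all from two public data sets and recomputed here. Of a structure only the changing bonds, and which of them have an atom in common, decide on membership; 10 non-hydrogen atoms is the largest member's size. The reactant is an open-chain molecule with four different groups on C1: a methyl group, a hydroxyl group, the aldehyde carbon C4 and a nitrogen that carries one hydrogen. This nitrogen belongs to a formamide unit, whose carbon C3 bears one hydrogen and the doubly bonded oxygen O5. The aldehyde carbon C4 bears one hydrogen and a doubly bonded oxygen of its own. Between the two ends of the step, C1-C4 breaks, the new bond C4-O5 forms, and C3-O5 drops to a single bond. C1 and C3 are both bonded to the same nitrogen in the reactant, and the new bond C1-C3 closes a three-membered ring of C1, C3 and that nitrogen. The product is an aziridine: on the ring, C1 bears the methyl and hydroxyl groups, and C3 bears one hydrogen and O5. O5 links C3 to C4, which makes the group on C3 a formate ester. As drawn, C3 is a new stereocentre beside C1. The two barriers are taken from the minimum at the reactant end of the path; one level serves throughout, B3LYP-D3(BJ)/def2-SVP in the gas phase, for geometries and harmonic frequencies too; in this class one molecule passes through the saddle point. Vibrations keep half a quantum each even at absolute zero: the zero-point energy; its change on the way to the saddle point goes into the barrier. For this step the calculation gives 90.7 kcal/mol in electronic energy and 89.1 kcal/mol with zero-point energy: its correction is -1.6 kcal/mol. -2.3 kcal/mol is the median correction over 118 of the class's steps, and -3.8 kcal/mol to -1.5 kcal/mol holds four in five of them; the step told here lies inside that range. An estimate for a further step of the class: its electronic barrier with 2.3 kcal/mol taken off, give or take 1.5 kcal/mol; at least four counted steps in five bear that out. On this step the rule predicts 88.4 kcal/mol, the calculation finds 89.1 kcal/mol, 0.7 kcal/mol away, inside the margin.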